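The bond to be made and the bond to be broken can be read from the drawing `COc1cccc(C(C)(C)[S@@H+:1][SiH2-:6])c1>>COc1cccc(C(C)(C)[S:1][SiH3:6])c1`: Si6-H1 forms and S1-H1 breaks. The step drawn here, read from left to right, is a shift of a hydrogen from sulfur to silicon in the Lewis adduct of a silylene with a single thiol molecule, the second half of the insertion into the S-H bond, computed in the gas phase.

What sits on the reacting atoms? On the left, S1 carries H1, Si6 and a carbon with two methyl groups and a benzene ring. That ring has a methoxy group meta to this carbon. Si6 holds two further hydrogens. The drawing gives S1 a formal plus charge and Si6 a formal minus charge. On the right, both formal charges are gone and Si6 carries three hydrogens. H1 therefore moves between two atoms that are joined to each other on both sides of the drawing.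

Several things stay open. How long are the two bonds at the saddle point? How far has each of them come? What happens to the charges? Where does the saddle point lie on the path, and how high is it?

Take the lengths next. The path has S1-H1 at 1.36 Å at the reactant end of the path and Si6-H1 at 1.49 Å at the product end of the path. The saddle point shows Si6-H1 at 1.64 Å and S1-H1 at 1.63 Å at the transition state.

How far has each bond come? In what comes next, by bond order is meant the Wiberg bond order in the IAO basis, by charge the IAO charge, at B3LYP-D3(BJ)/def2-SVP. The optimised saddle point has a bond order of 0.55 for Si6-H1 at the transition state and a bond order of 0.42 for S1-H1. In terms of progress, Si6-H1 has made 59% of its change in bond order, and S1-H1 has made 59% of its change in bond order. At the transition state, Si6-H1 and S1-H1 are about equally far along.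

And the Si6-S1 bond, drawn alike on both sides? The calculation has a bond order of 0.77 for Si6-S1 at the transition state.

Which atoms take up the charge as H1 travels? Si6 has a charge of -0.07 e on Si6 at the reactant end of the path and then a charge of 0.18 e on Si6 at the transition state. S1 has a charge of 0.18 e on S1 at the reactant end of the path and then a charge of -0.07 e on S1 at the transition state. H1 itself has a charge of 0.09 e on H1 at the reactant end of the path and then a charge of 0.05 e on H1 at the transition state.

What moves in the motion across the saddle? The transition state has a single imaginary frequency of 874i cm-1, and of the stretching of the two forming and breaking bonds in the imaginary mode, S1-H1 makes up 70%.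

Where does this structure lie on the path? The saddle point is central, and the path runs in one stage.

That leaves the energies. Energies are given in electronic energy at ωB97M-V/def2-TZVP//B3LYP-D3(BJ)/def2-SVP in the gas phase and a barrier is counted from the reactant at its lowest located minimum, unless something else is named.

How high is the climb to the saddle point? The calculation puts it at a 21.1 kcal/mol barrier at ωB97M-V/def2-TZVP//B3LYP-D3(BJ)/def2-SVP in the gas phase, in electronic energy, above the reactant at its lowest located minimum.

Where does the step end? Its end point comes with a reaction energy of -44.5 kcal/mol at ωB97M-V/def2-TZVP//B3LYP-D3(BJ)/def2-SVP in the gas phase, in electronic energy, between the reactant and the product, each at its lowest located minimum.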